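The step as drawn is `C[CH:1]=O.C/[CH:9]=[CH:7]\N>>C[C:1](=O)[CH:7](N)[CH2:9]C`. The class of this step gathers steps that start from two molecules, drawn from a public data set and recomputed alike, in each of which, as here, a carbon-carbon bond forms, a carbon-hydrogen bond forms, a carbon-hydrogen bond breaks and a carbon-carbon double bond becomes a single bond. Membership goes by the changing bonds and by which of them share an atom, not by what else the molecules bear; the largest member has 10 non-hydrogen atoms.

C1-C7 and H1-C9 have to be made and C1-H1 has to be broken, and C7-C9 drops to a single bond. One molecule, `C[CH:1]=O`, is acetaldehyde: its carbonyl carbon C1 carries a methyl group, the doubly bonded oxygen and H1, the aldehyde hydrogen. The other, `C/[CH:9]=[CH:7]\N`, is an enamine with a primary amino group. Its double bond joins C7, which bears the amino group and one hydrogen, to C9, which bears a methyl group and one hydrogen, and the amino and methyl groups are drawn on the same side of that double bond. H1 passes from C1 to C9, and C1 bonds to C7, the carbon that bears nitrogen, and not to C9, the carbon that bears the methyl group. At the saddle point the reacting atoms C1, C7, C9 and H1 form a ring of four atoms. New in the product, `C[CH2:9][CH:7](N)[C:1](C)=O`, is a ketone: C1 now bears C7 in place of H1. C7 is a saturated carbon with the amino group, and C9, with H1 added, is a methylene group between C7 and the methyl group.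

On geometries from B3LYP-D3(BJ)/def2-SVP throughout: electronic energies in the gas phase, with barriers from the separated molecules. 46.9 kcal/mol at M06-2X/def2-TZVP, 46.7 kcal/mol at ωB97M-V/def2-TZVP: this step's barrier moves by -0.2 kcal/mol between the two. Eight of ten of the 86 steps of its class computed alike show a move between -1.8 kcal/mol and +0.8 kcal/mol, with a median of -0.3 kcal/mol: this step lies inside that span. Between M06-2X/def2-TZVP and ωB97M-V/def2-TZVP the class's median move is small, -0.3 kcal/mol: on a next step of this class computed alike it is the allowance that counts: 1.5 kcal/mol around the barrier at M06-2X/def2-TZVP with the median added, as in eight of ten or more of these steps. If nothing is added, this step's barrier at M06-2X/def2-TZVP is 0.2 kcal/mol off the one at ωB97M-V/def2-TZVP; with the median added the sum reads 46.6 kcal/mol and misses by 0.1 kcal/mol: within the allowance. This step is one of the 86 steps counted.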